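`[BH3-:7][NH3+:4].C[C@H](c1ccc(Br)cc1)[CH:6]=[O:1]>>[BH2:7][NH2:4].C[C@H](c1ccc(Br)cc1)[CH2:6][OH:1]`

`[BH3-:7][NH3+:4].CC(=O)N(C)[C@@H](C)[CH:6]=[O:1]>>[BH2:7][NH2:4].CC(=O)N(C)[C@@H](C)[CH2:6][OH:1]`

The pair shown is made of two reactions of a single class: from left to right as drawn, a transfer of two hydrogens from an amine borane to a carbonyl group each time.

The single change between the two structures is one group: a 4-bromophenyl ring in the 4-bromophenyl member, and an acetyl(methyl)amino group, attached through its own nitrogen, in the acetyl(methyl)amino member. In both members the left-hand side holds two molecules: the amine borane, with H7 on B7 and H4 on N4, and an aldehyde whose carbonyl group joins C6 and O1. The right-hand side also holds two molecules: a boron-nitrogen molecule that carries neither H4 nor H7, with B7 bonded to N4, and an alcohol with its hydroxyl oxygen O1 on C6. Two bonds are new on the right-hand side, H4-O1 and H7-C6. Two bonds of the left-hand side are gone, H4-N4 and B7-H7. C6-O1 drops to a single bond. None of the atoms whose bonds change carries the changed group. On both sides it is attached to the carbon next to C6. On the left-hand side its molecule holds C6 and O1; on the right-hand side it holds H4 and H7 as well.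

The same structures, those optimised in the gas phase, are used in both media; lower means more negative or less positive, and a lower member is named only where the two differ by more than 1.0 kcal/mol; a reaction energy is, for both members, the difference between the separate, relaxed molecules of the two sides, left-hand side subtracted from right-hand side; neither the kind of energy nor the level changes: each number is an electronic reaction energy at B3LYP-D3(BJ)/def2-SVP.

The reaction energies in the gas phase are -22.6 kcal/mol (the 4-bromophenyl member) and -25.8 kcal/mol (the acetyl(methyl)amino member): the acetyl(methyl)amino member is lower in reaction energy by 3.2 kcal/mol.

In a conductor-like polarizable continuum model of acetonitrile, -11.4 kcal/mol is computed as the reaction energy of the 4-bromophenyl member, -13.2 kcal/mol as that of the acetyl(methyl)amino member: the acetyl(methyl)amino member is lower in reaction energy by 1.8 kcal/mol.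

On paper, the acetyl(methyl)amino member's reaction forwards and the 4-bromophenyl member's backwards add up to an exchange, whose energy is the acetyl(methyl)amino member's reaction energy less the 4-bromophenyl member's.

The shifts from the gas phase to the conductor-like model of acetonitrile are +11.2 kcal/mol (the 4-bromophenyl member) and +12.6 kcal/mol (the acetyl(methyl)amino member); the difference was -3.2 kcal/mol and becomes -1.8 kcal/mol: a change of 1.4 kcal/mol.

The count for this class covers 271 pairs built from 249 reactions: by size, reaction energies shift by 10.4 kcal/mol in the median and differences change by 0.6 kcal/mol; eight in ten differences change by no more than 1.3 kcal/mol; ranking is possible in the gas phase for 198 pairs: in the conductor-like model of acetonitrile the ranking comes out the same in 183, opposite in 1, too close to call in 14; this pair was itself counted.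

Looking ahead to the next pair of this class, the difference in the conductor-like model of acetonitrile can be put equal to the one in the gas phase, a rule that is off by 1.3 kcal/mol or less eight times out of ten; the lower member stays the lower in 183 of 198 pairs that can be ranked; the 0.6 kcal/mol of a difference compares with 10.4 kcal/mol for a reaction energy on its own: at least double; whether the continuum model is right in itself, these counts do not say.

In this pair the difference changes by 1.4 kcal/mol, outside the rule's 1.3 kcal/mol; in the gas phase as in the conductor-like model of acetonitrile, the lower reaction energy belongs to the acetyl(methyl)amino member.

How often such an estimate holds was counted on some computed cases of the class; for further cases it may hold less often.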